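Notes to self on one step, drawn as `[CH:6]#[CH:7].COc1cccc([S:9][OH:3])c1>>COc1cccc([S@@:9]([CH:7]=[CH2:6])=[O:3])c1`.

Start with the left side. S9 carries two groups: O3, with H3 on it, and a benzene ring whose methoxy group stands meta to the sulfur. The alkyne is bare: C6 and C7 each hold one hydrogen and each other, with no substituent on either end. On the right, S9 still holds the same ring, is now joined to C7 and has O3 as a doubly bonded oxygen. The former H3 sits on C6, which ends up with two hydrogens, while C7 keeps one. So the drawing says what has to change: C6-H3 forms, C7-S9 forms, O3-H3 breaks, and C6-C7, drawn triple on the left, is drawn double on the right.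

As drawn, from left to right, this step is a syn addition of a sulfenic acid to an alkyne over five centres, giving the vinyl sulfoxide.

The saddle point and the minima on both sides were optimised at B3LYP-D3(BJ)/def2-SVP in the gas phase; every other level in these notes is a single point on those geometries. Open questions for me: how high is this barrier at each level, what is the reaction energy at each, and how far from the geometry's own level does each single point land?

The setting, unless another is named: electronic energy, B3LYP-D3(BJ)/def2-SVP, the gas phase, with a barrier measured from the separated molecules. The starting figure for this step is a barrier that comes to 7.4 kcal/mol above the separated molecules, in electronic energy at B3LYP-D3(BJ)/def2-SVP in the gas phase. The single points come next, taken level by level. The opening entry is a barrier that comes to 11.9 kcal/mol above the separated molecules, in electronic energy at B3LYP/6-31G(d)//B3LYP-D3(BJ)/def2-SVP in the gas phase. Next in line stands a barrier that comes to 6.8 kcal/mol above the separated molecules, in electronic energy at B3LYP-D3(BJ)/6-31G(d)//B3LYP-D3(BJ)/def2-SVP in the gas phase. Then comes a barrier that comes to 8.4 kcal/mol above the separated molecules, in electronic energy at B3LYP-D3(BJ)/def2-TZVP//B3LYP-D3(BJ)/def2-SVP in the gas phase. The last pair of levels opens with a barrier that comes to 12.5 kcal/mol above the separated molecules, in electronic energy at M06-2X/6-31G(d)//B3LYP-D3(BJ)/def2-SVP in the gas phase. It closes with a barrier that comes to 13.5 kcal/mol above the separated molecules, in electronic energy at M06-2X/def2-TZVP//B3LYP-D3(BJ)/def2-SVP in the gas phase.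

Now the reaction energies, in the same order of levels. The reference entry is a reaction energy that comes to -27.1 kcal/mol between the separate, relaxed molecules of the two sides, in electronic energy at B3LYP-D3(BJ)/def2-SVP in the gas phase. The opening single point has a reaction energy that comes to -28.7 kcal/mol between the separate, relaxed molecules of the two sides, in electronic energy at B3LYP/6-31G(d)//B3LYP-D3(BJ)/def2-SVP in the gas phase. Next in line stands a reaction energy that comes to -33.9 kcal/mol between the separate, relaxed molecules of the two sides, in electronic energy at B3LYP-D3(BJ)/6-31G(d)//B3LYP-D3(BJ)/def2-SVP in the gas phase. Then comes a reaction energy that comes to -33.6 kcal/mol between the separate, relaxed molecules of the two sides, in electronic energy at B3LYP-D3(BJ)/def2-TZVP//B3LYP-D3(BJ)/def2-SVP in the gas phase. The last pair of levels opens with a reaction energy that comes to -27.9 kcal/mol between the separate, relaxed molecules of the two sides, in electronic energy at M06-2X/6-31G(d)//B3LYP-D3(BJ)/def2-SVP in the gas phase. It closes with a reaction energy that comes to -28.5 kcal/mol between the separate, relaxed molecules of the two sides, in electronic energy at M06-2X/def2-TZVP//B3LYP-D3(BJ)/def2-SVP in the gas phase.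

Back to the barrier, for the shifts against the geometry's own level, still in the same order. Taking the opening single point, with B3LYP-D3(BJ)/def2-SVP as the reference, B3LYP/6-31G(d)//B3LYP-D3(BJ)/def2-SVP gives a barrier, counted from the separated molecules, that is 4.5 kcal/mol higher, in electronic energy in the gas phase. Next, with B3LYP-D3(BJ)/def2-SVP as the reference, B3LYP-D3(BJ)/6-31G(d)//B3LYP-D3(BJ)/def2-SVP moves the barrier, counted from the separated molecules, by no more than 0.6 kcal/mol, in electronic energy in the gas phase: the two values count as about the same. Then, with B3LYP-D3(BJ)/def2-SVP as the reference, M06-2X/6-31G(d)//B3LYP-D3(BJ)/def2-SVP gives a barrier, counted from the separated molecules, that is 5.1 kcal/mol higher, in electronic energy in the gas phase. For the closing level, with B3LYP-D3(BJ)/def2-SVP as the reference, M06-2X/def2-TZVP//B3LYP-D3(BJ)/def2-SVP gives a barrier, counted from the separated molecules, that is 6.1 kcal/mol higher, in electronic energy in the gas phase.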